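Read as drawn, the reaction `O=C[C:8]#[N+:6][S-:4].CC[C:7](C=O)=[CH2:1]>>CC[C@:7]1(C=O)[C:8](C=O)=[N:6][S:4][CH2:1]1` brings together two small molecules, each with a formyl group directly on a reacting carbon. In the sulfur-bearing molecule, the formyl group sits on C8, and C8 is triple-bonded to N6, which carries S4 at the end of the chain. The formal charges of this molecule stand on that same chain: plus on N6, minus on S4. In the other molecule, C7 holds a formyl group and an ethyl group, and a double bond joins C7 to C1, an unsubstituted methylene end. C7 bears no hydrogen and C1 bears two. The reacting ends of the chain are therefore C8 and S4, and the reacting ends of the double bond are C7 and C1. The product shows how they pair up: carbon meets carbon at the substituted end, C8 to C7, and sulfur meets the methylene end, S4 to C1. Two bonds form, C8-C7 and S4-C1, and none breaks. C8-N6 drops to a double bond and C7-C1 drops to a single bond. Three atoms from one molecule and two from the other thus make a five-membered ring in the product, with sulfur and nitrogen adjacent in it. In that ring C7 is a quaternary stereocentre, bonded to the ethyl group, the formyl group, C1 and C8. The drawn product bears no formal charges.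

No structure was relaxed in a solvent: each number there rests on single points at the gas-phase geometries and is set against the gas phase; energies are electronic, at B3LYP-D3(BJ)/def2-SVP, the barrier counted from the complex of the two partners; 0.5 kcal/mol or less counts as about the same. The calculation gives this step a barrier of 10.2 kcal/mol in the gas phase. For acetonitrile, the conductor-like model lowers the barrier by 0.6 kcal/mol; SMD lowers it by 0.3 kcal/mol: the second counts as about the same as in the gas phase. N6 stands between C8 and S4 in the reactant and in the product alike. For toluene, the conductor-like model lowers the barrier by 0.3 kcal/mol; SMD raises it by 0.2 kcal/mol: both count as about the same as in the gas phase. The ethyl group and the formyl group stay on C7 from reactant to product. Between the two solvents in the conductor-like model the barrier differs by 0.3 kcal/mol, which counts as about the same. The formyl group on C8 stays in place and ends up next to the double bond to N6. Charges are IAO charges. The labelled atoms are, as drawn, C8, N6 and S4 of the sulfur-bearing molecule and C7 and C1 of the other one, and at them C8-C7 and S4-C1 form, C8-N6 drops to a double bond and C7-C1 drops to a single bond. At the transition state the labelled atoms bear 0.28 e more charge, signs aside, than at the reactant end of the path. Take 100 steps computed alike whose labelled atoms bear over 0.10 e more charge, signs aside, at the transition state: acetonitrile in the conductor-like model lowers the barrier in 62 of them, leaves it about the same in 21 and raises it in 17; this step is among the 62 with the lower barrier; in SMD acetonitrile leaves this step's barrier about the same.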